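What happens to the atoms when this chain rearranges, and how high is the barrier on the way?

Let us start with the drawing, which is the reaction `C[CH2:4][CH2:7][N:6]=[O:5]>>C[CH2:4][N+:6]([O-:5])=[CH2:7]`. Read the left side from the oxygen inward. O5 is doubly bonded to N6, and N6 has one carbon neighbour, C7. C7 is a methylene group, and next to it stands C4, a second methylene group, which carries the methyl group at the end of the chain. The four reacting atoms therefore sit in a row: C4, C7, N6, O5. Apart from those neighbours, C7 carries only hydrogen.

On the right side the same atoms are joined differently. C4, still carrying its methyl group, is now bonded to N6. C7 has become a methylene end, doubly bonded to N6. O5 is singly bonded to N6 and bears a formal negative charge, and N6 bears a formal positive charge. Now compare the two sides bond by bond. C4-N6 forms and C7-C4 breaks. N6-O5 drops to a single bond, and C7-N6 rises to a double bond. In short, C4 moves with its methyl group from C7 to N6.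

From the structures alone, what would one expect? The forecaster pictured a bridged arrangement, with C4 partly bonded to both C7 and N6. The forecaster reasoned that a strong carbon-carbon bond would have to break, and that the new carbon-nitrogen bond would only partly repay it at the saddle point. The forecaster expected a high barrier from that. The forecaster assumed that the two isomers would lie at comparable energy, so it reasoned that the saddle point should sit near the middle of the path. It expected a single concerted event, with the bond breaking and the bond forming advancing side by side.

Now to the calculation, and first to a convention that you need for every figure to come. Barriers are counted from the minimum at the reactant end of the path; unless something else is named they are given in electronic energy, in the gas phase, at B3LYP-D3(BJ)/def2-SVP. How far a bond has changed will be read from its length and its order. The bond orders are of Wiberg's kind, in the IAO basis. The two bonds worth watching are C4-N6, the new one, and C7-C4, the old one. Keep your eye on this pair as we walk from the reactant end toward the product end.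

The first stop lies on the climb. 23% into the stretch of the path in which the bonds change, the electronic energy at B3LYP-D3(BJ)/def2-SVP in the gas phase stands at 38.6 kcal/mol above the minimum at the reactant end of the path; C4-N6 is 2.24 Å long (bond order 0.10), C7-C4 is 1.99 Å long (0.74).

The next stop is the crest of the path. There, C4, C7 and N6 form a three-membered ring, and the N6-O5 bond lies outside it. Where exactly does the crest lie? The transition state comes at 48% of the stretch of the path in which the bonds change. And how high is it? This saddle point presents a barrier in electronic energy above the minimum at the reactant end of the path at B3LYP-D3(BJ)/def2-SVP in the gas phase that comes to 55.8 kcal/mol. Beside it stands a barrier in electronic energy above the minimum at the reactant end of the path at ωB97M-V/def2-TZVP//B3LYP-D3(BJ)/def2-SVP in the gas phase that comes to 60.5 kcal/mol. On the height: the blind forecast of 57.0 kcal/mol for the barrier in electronic energy above the minimum at the reactant end of the path at B3LYP-D3(BJ)/def2-SVP in the gas phase came out 1.2 kcal/mol too high, which counts as a hit. As for the position of the crest, the blind forecast that the transition state would be central holds: judged by how far the bond changes have come, the transition state is central.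

Just over the crest, look again at the same two bonds, and set their lengths beside those of the stop on the climb. 51% into the stretch of the path in which the bonds change, the electronic energy at B3LYP-D3(BJ)/def2-SVP in the gas phase stands at 55.3 kcal/mol above the minimum at the reactant end of the path; C4-N6 is 2.07 Å long (bond order 0.37), C7-C4 is 2.28 Å long (0.30). The point at 51% of that stretch is not the path's end: its energy stands 60.5 kcal/mol above the minimum at the product end of the path. The calculation finds a reaction energy of -5.2 kcal/mol in electronic energy between the minima at the two ends of the path at B3LYP-D3(BJ)/def2-SVP in the gas phase.

What about the shape of the whole change, one event or several? The blind forecast that the path would run in one stage holds: along the path the bonds change in one stage. And how do C7-C4 and C4-N6 compare along the way? C7-C4 is half changed at 41% of the stretch of the path in which the bonds change, and C4-N6 is half changed at 58% of that stretch. At the transition state, C4-N6 is less advanced than C7-C4. On the sequence of the two bonds, the blind forecast that the two bonds would change together along the path has the numbers leaning against it: they put C7-C4 ahead of C4-N6, though not by enough on every measure for a firm call.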